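Both starting materials are five-membered unsaturated lactams: `C[C:6]1=[C:5](O)C[N:1](C)[C:8]1=[O:3]` for the hydroxy member and `C[C:6]1=[C:5](N)C[N:1](C)[C:8]1=[O:3]` for the amino member. In each ring N1 carries a methyl group and is bonded to the carbonyl carbon C8, which bears O3. C8 is joined to C6, C6 has a methyl group, and C6 is double-bonded to C5. A methylene carbon links C5 back to N1. The group that varies sits directly on C5, an atom that gets a new bond in this step.

What has to happen, read off the hydroxy case `C[C:6]1=[C:5](O)C[N:1](C)[C:8]1=[O:3]>>C[C:6](=[C:8]=[O:3])[C:5]1(O)C[N:1]1C`: N1-C5 forms and N1-C8 breaks. The product holds a three-membered ring made of N1, C5 and the methylene carbon, with a ketene unit hanging on C5 through C6.

Now the expectation from the structures alone. The forecaster reasoned that the electrons of the double bond at C5 would move toward C6 and C8 as N1 comes in, so that C5 should be short of electrons while the new bond is only partly made. A lone pair on the group at C5 should then stabilise the transition state by feeding into that carbon. The forecaster judged nitrogen to be the stronger donor of the two, so the amino group should help more. It thought that the stronger donor would also stabilise the reactant more, but it judged this counterweight to be the weaker effect. The forecaster expected the amino member to react over the lower barrier, with a gap of a few units.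

Convention for the energies: unless something else is named, an energy here is an electronic energy at ωB97M-V/def2-TZVP on geometries from B3LYP-D3(BJ)/def2-SVP in the gas phase, and a barrier is counted from the minimum at the reactant end of the path. On the order of the two members, the blind forecast that the amino member would have the lower barrier holds: the barrier in electronic energy above the minimum at the reactant end of the path at ωB97M-V/def2-TZVP//B3LYP-D3(BJ)/def2-SVP in the gas phase for the hydroxy member, 75.9 kcal/mol, is higher than that for the amino member, 73.9 kcal/mol. For the size of the gap, the blind forecast of 3.0 kcal/mol for the gap by which the amino member would lie below the other, both barriers taken in electronic energy above the minimum at the reactant end of the path at ωB97M-V/def2-TZVP//B3LYP-D3(BJ)/def2-SVP in the gas phase, came out 1.0 kcal/mol too large, which counts as a hit. Stated directly, the barrier in electronic energy above the minimum at the reactant end of the path at ωB97M-V/def2-TZVP//B3LYP-D3(BJ)/def2-SVP in the gas phase of the hydroxy member lies 2.0 kcal/mol above that of the amino member.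

Next, the two transition states. For what follows, the bond orders are of Wiberg's kind, in the IAO basis, at B3LYP-D3(BJ)/def2-SVP. The varied group stands on C5, and the bond to ask about at that carbon is N1-C5. In the calculation N1-C5 has made 60% of its change in bond order at the transition state of the hydroxy member, and N1-C5 has made 65% of its change in bond order at the transition state of the amino member. Then the bond that N1 gives up: the share of its change in bond order that N1-C8 has made at the transition state of the hydroxy member, 50%, is smaller than that at the transition state of the amino member, 56%. Averaged over both bonds, the mean share of their change in bond order that the two forming and breaking bonds have made at the transition state of the hydroxy member, 55%, is smaller than that at the transition state of the amino member, 61%. As to position along the path, the transition state of the hydroxy member is central, while the transition state of the amino member is late. On how evenly the bonds change, the synchronicity at the transition state of the amino member, 0.92, and that at the transition state of the hydroxy member, 0.91, are about the same. Where the step ends: the reaction energy in electronic energy between the minima at the two ends of the path at ωB97M-V/def2-TZVP//B3LYP-D3(BJ)/def2-SVP in the gas phase for the hydroxy member, 54.7 kcal/mol, is lower than that for the amino member, 58.2 kcal/mol.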